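Here is `c1[c:8]([Cl:4])[c:6](-[c:7]2[n:3]c(NCCNc3ccc([N+]([O-])=O)c(n3)N)n[cH:1][c:11]2-[n:5]2[cH:10]ccc(c2=O)C(F)(F)F)[cH:9]cc1Cl`, molecule A, the first half of my answer to your question of what it costs these ring pairs to swing past one another. Start at the pyridine ring that holds an amino group and a nitro group on neighbouring carbons. From that ring an ethylene chain, capped by a nitrogen at each end, runs to a pyrimidine ring. Walk round the pyrimidine to C11, which carries a trifluoromethyl pyridone through N5, and step on to C7, which is bonded to C6 of a dichlorophenyl ring. That bond C7-C6 is your axis. OrbMol v2 (a neural network potential) gave coordinates and energies. Now take `[c:18]1(-[c:21]2[c:20]([Cl:14])nc[n:13]2-[c:22]2[cH:16]cc(cc2)S(C)(=O)=O)[c:15](ccn[cH:17]1)[O:19]CC`, molecule B, and begin at its ethyl end. Go through O19 to C15 of a pyridine ring, then on to C18, which is bonded to C21 of an imidazole ring; N13 of that imidazole holds a phenyl ring with a methylsulfonyl group opposite the attachment. C18-C21 is the axis here. The step, each time, is a turn about the bond that joins two aromatic rings, by way of the flat form. Next, look at the atoms standing around each axis. Around C7-C6 of molecule A, N3 is bare, C11 bears an aryl ring, C9 bears a hydrogen and C8 bears a chlorine. Of the four atoms beside the axis of molecule B, C15 bears an ether oxygen, C17 bears a hydrogen, C20 bears a chlorine and N13 bears an aryl ring. Alike in both: a chlorine, a hydrogen and a ring-bearing atom flank the axis. The difference sits in the remaining place, where molecule A has a bare ring nitrogen and molecule B an ether-bearing carbon, and in the ring pairing, pyrimidine with benzene against pyridine with imidazole.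

Take the motion of molecule A first. In the flat form of molecule A C11 lines up with C9, and N3 with C8. Gas-phase electronic energy is meant, counted from the first minimum. The step takes a climb of 10.1 kcal/mol to the saddle point for molecule A. One starting conformer of each molecule was followed. The second minimum of molecule A sits 2.1 kcal/mol above the first, which leaves a return barrier of molecule A of 8.0 kcal/mol. At the transition state the twist about C7-C6 of molecule A comes to 2°; it is about 55° at the start and about 55° at the end. Now watch the contacts as the rings pass. Where C11 of molecule A passes C9, the nearest approach is N5···H9 at 2.13 Å, and where N3 of molecule A passes C8, N3···Cl4 closes to 2.85 Å in the transition structure. The angle C11-C7-C6 of molecule A moves from 121° through 126° at the saddle point to 121°. C11-N5 of molecule A turns as well on the way. The potential approximates ωB97M-V/def2-TZVPD.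

Read the second drawing the same way. In the flat form of molecule B C15 lines up with N13, and C17 with C20. The ledger here reads a barrier of 15.6 kcal/mol for molecule B and 14.3 kcal/mol for the reverse step of molecule B. The end of molecule B lies 1.3 kcal/mol above the start. At the start the twist of one ring against the other of molecule B is about 55°, at the transition state 6°, at the end about 55°. At the saddle point, where C15 of molecule B meets N13, O19···C22 is down to 2.54 Å, and where C17 of molecule B passes C20, the nearest approach is H17···Cl14 at 2.30 Å. The angle C18-C21-N13 of molecule B is 125° at the start, 129° in the transition state and 125° at the end. One saddle point was found for each molecule, and others may exist. The group joined through N13-C22 of molecule B turns as well. From molecule A to molecule B the barrier goes up by 5.5 kcal/mol. Go back to your walks through the two drawings before you credit that gap to the axis alone. These molecules differ in more than the groups beside the axis.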